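The diene `[CH2:9]=[CH:2][C:6](=[CH2:5])Br` carries a bromine on C6, one of its two inner carbons; its ends, C9 and C5, are plain methylene groups. The quinone `O=C1[CH:7]=[CH:3]C(=O)C(F)=C1` has two ring double bonds. The one that reacts, C7-C3, bears only hydrogens and lies between the two carbonyl groups, while the fluorine sits on the other double bond. Two bonds form, C9-C7 and C5-C3, and a new six-membered ring is fused onto the quinone ring in `O=C1C=C(F)C(=O)[C@@H]2CC(Br)=CC[C@H]12`.

The forecaster reasoned that two carbonyl groups and the fluorine should leave the quinone short of electrons and bring the frontier orbitals of the partners close. It thought that the bromine would neither help nor hurt. It expected the diene to pay a price for turning into its reactive shape, and it expected that price to count in a barrier taken from the free molecules. For the reaction energy the forecaster argued that the trade of two pi bonds for two sigma bonds should release energy, but that lost conjugation in the quinone and an awkward ring fusion should take some of it back.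

A word on conventions: energies are given in electronic energy at ωB97M-V/def2-TZVP//B3LYP-D3(BJ)/def2-SVP in the gas phase, unless something else is named, and a barrier is counted from the separated molecules. The saddle point, endo with a ring of six reacting atoms, shows a barrier in electronic energy above the separated molecules at ωB97M-V/def2-TZVP//B3LYP-D3(BJ)/def2-SVP in the gas phase that comes to 13.1 kcal/mol. On the height of that climb, the blind forecast of 14.0 kcal/mol for the barrier in electronic energy above the separated molecules at ωB97M-V/def2-TZVP//B3LYP-D3(BJ)/def2-SVP in the gas phase came out 0.9 kcal/mol too high, which counts as a hit. For the energy of the whole step the calculation returns a reaction energy in electronic energy between the separate, relaxed molecules of the two sides at ωB97M-V/def2-TZVP//B3LYP-D3(BJ)/def2-SVP in the gas phase that comes to -45.9 kcal/mol. The blind forecast of -32.0 kcal/mol for the reaction energy in electronic energy between the separate, relaxed molecules of the two sides at ωB97M-V/def2-TZVP//B3LYP-D3(BJ)/def2-SVP in the gas phase came out 13.9 kcal/mol too high.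

The same saddle point can be quoted in other kinds of energy. Going from electronic energy to electronic energy with zero-point energy at B3LYP-D3(BJ)/def2-SVP in the gas phase raises the barrier, counted from the separated molecules, by 1.6 kcal/mol. For the enthalpy, going from electronic energy to enthalpy at B3LYP-D3(BJ)/def2-SVP in the gas phase moves the barrier, counted from the separated molecules, by 1.0 kcal/mol, which counts as about the same. The free energy is another matter: going from electronic energy to free energy (harmonic, 1 atm) at B3LYP-D3(BJ)/def2-SVP in the gas phase raises the barrier, counted from the separated molecules, by 15.4 kcal/mol. The treatment of low modes after Grimme places each vibration's entropy between that of a harmonic oscillator and that of a free rotor, closer to the rotor the softer the vibration, and leaves zero-point energy and enthalpy harmonic. With it the computed result is a barrier in free energy (low modes after Grimme, 1 atm) above the separated molecules at ωB97M-V/def2-TZVP//B3LYP-D3(BJ)/def2-SVP in the gas phase that comes to 29.3 kcal/mol. At the other standard state one finds a barrier in free energy (low modes after Grimme, 1 M) above the separated molecules at ωB97M-V/def2-TZVP//B3LYP-D3(BJ)/def2-SVP in the gas phase that comes to 27.4 kcal/mol.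

The starting point of the count remains. The two partners form a complex, and from there the calculation has a barrier in electronic energy above the complex of the two partners at ωB97M-V/def2-TZVP//B3LYP-D3(BJ)/def2-SVP in the gas phase that comes to 16.3 kcal/mol.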